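Let us put the step on the board: `[CH2:9]=[O+:7][O-:1].COc1cccc([CH:2]=[CH2:3])c1>>COc1cccc([C@@H:2]2[CH2:9][O:7][O:1][CH2:3]2)c1`. The forecaster reasoned from the first glance that the terminal oxygen O1 should carry the nucleophilic charge and that C9 should be the electrophilic end.

The step drawn here, read from left to right, is a 1,3-dipolar cycloaddition of a carbonyl oxide to an alkene. Partner A is `[CH2:9]=[O+:7][O-:1]`, which bears O1, O7 and C9, and partner B is `[CH2:3]=[CH:2]c1cccc(OC)c1`, which bears C2 and C3. Let us read the drawing slowly. C9 is a methylene end joined to O7, and O7 is joined to O1. O7 carries the formal plus charge and O1 the formal minus charge. In partner B, C2 bears the ring and C3 is the terminal methylene, while the methoxy group sits meta to the vinyl group. Two bonds form, C9-C2 and O1-C3. C9-O7 drops to a single bond. C2-C3 drops to a single bond as well. The drawn product carries a five-membered ring with two adjacent oxygens.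

What would somebody make of this with only the structures in hand? The forecaster reasoned that the methoxy group would act as a mild inductive perturbation. The forecaster argued that the aryl ring would polarize the alkene and would stabilize developing positive charge at C2. From that it expected O1-C3 to run ahead of C9-C2. The forecaster judged that carbonyl oxides would have small intrinsic electronic barriers toward alkenes. It reasoned that the free-energy barrier would come mainly from the entropic cost of bringing two molecules together, with a small electronic part on top. The forecaster expected an early transition state because the electronic barrier should be small and the reaction strongly exergonic. It reasoned that both forming bonds would still be long at that point. It guessed one figure for the barrier and one length for each forming bond.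

Let us leave that reasoning on the board and open the calculation. We start at the saddle point, which has a single imaginary frequency of 212i cm-1. What moves in it? C9-C2 makes up 53% of the stretching of the two forming bonds in the imaginary mode, and O1-C3 makes up 47% of the stretching of the two forming bonds in the imaginary mode.

Take the oxygen-carbon bond now, where the optimised structure has O1-C3 measuring 2.30 Å at the transition state. The forecast of 2.10 Å for O1-C3 is 0.20 Å shorter than the calculated value. For comparison we write beside it O1-C3 measuring 1.42 Å at the product end of the path.

Next comes the carbon-carbon bond, with C9-C2 measuring 2.49 Å at the transition state. The forecast of 2.40 Å for C9-C2 is 0.09 Å shorter than the calculated value and counts as a hit. Beside that one goes C9-C2 measuring 1.56 Å at the product end of the path.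

How far have these bonds come? We need a yardstick, and the bond orders are of Wiberg's kind, in the IAO basis, at B3LYP-D3(BJ)/def2-SVP. The saddle point has a bond order of 0.20 for C9-C2 at the transition state and a bond order of 0.22 for O1-C3. Then come the bonds drawn double on the left of the arrow, with a bond order of 1.44 for C9-O7 and a bond order of 1.66 for C2-C3. C9-C2 stands at 20% of its change in bond order, and O1-C3 stands at 22% of its change in bond order. On average the two forming bonds stand at 21% of their change in bond order. As for the look of this saddle point, the blind forecast that the transition state would be early holds: this is an early transition state.

What do the two partners bring to the encounter? On one side of the board we write the HOMO of partner A at -6.7 eV at B3LYP-D3(BJ)/def2-SVP and the LUMO of partner A at -2.6 eV at B3LYP-D3(BJ)/def2-SVP. On the other side go the HOMO of partner B at -6.0 eV at B3LYP-D3(BJ)/def2-SVP and the LUMO of partner B at -1.1 eV at B3LYP-D3(BJ)/def2-SVP. Across the two, the gap from the HOMO of partner B to the LUMO of partner A at B3LYP-D3(BJ)/def2-SVP, 3.4 eV, is smaller than the gap from the HOMO of partner A to the LUMO of partner B at B3LYP-D3(BJ)/def2-SVP, 5.6 eV.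

From here on we talk energies: what follows is free energy (low modes after Grimme, 1 atm) at ωB97M-V/def2-TZVP on geometries from B3LYP-D3(BJ)/def2-SVP in the gas phase wherever nothing else is named, with each barrier counted from the separated molecules. Reshaping the partners has a price, and the electronic distortion energy of partner B at B3LYP-D3(BJ)/def2-SVP in the gas phase, 2.1 kcal/mol, is smaller than that of partner A, 3.6 kcal/mol. Against that price stands an electronic interaction energy of -13.0 kcal/mol between the two distorted partners at the transition state at B3LYP-D3(BJ)/def2-SVP in the gas phase. That puts the saddle point below the separated molecules in electronic energy, so at this level the guess of a small electronic part on top of the entropic cost does not hold. For the whole step we write down a reaction energy in free energy (low modes after Grimme, 1 atm) between the separate, relaxed molecules of the two sides at ωB97M-V/def2-TZVP//B3LYP-D3(BJ)/def2-SVP in the gas phase that comes to -50.8 kcal/mol.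

And how high is the climb itself? The calculation gives a barrier in free energy (low modes after Grimme, 1 atm) above the separated molecules at ωB97M-V/def2-TZVP//B3LYP-D3(BJ)/def2-SVP in the gas phase that comes to 10.0 kcal/mol. The blind forecast of 14.0 kcal/mol for the barrier in free energy (low modes after Grimme, 1 atm) above the separated molecules at ωB97M-V/def2-TZVP//B3LYP-D3(BJ)/def2-SVP in the gas phase lies 4.0 kcal/mol over the calculated value.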